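`[H]/[N:2]=[CH:3]/[CH2:7][CH2:8][C:4](=O)O`

The imine nitrogen N2 bears one hydrogen and its double bond to C3. C3 bears one hydrogen and a saturated chain of C7 and C8, and C8 holds the carboxyl carbon C4 with its acid group. H7 is one of the hydrogens on C7. The reaction as drawn is `[H]/[N:2]=[CH:3]/[CH2:7][CH2:8][C:4](=O)O>>O=[C:4](O)[NH:2][CH2:3][CH:7]=[CH2:8]`.

Reading the two sides against each other, C3-H7 and N2-C4 form while C7-H7 and C4-C8 break. C7-C8 rises to a double bond and C3-N2 drops to a single bond. So the acid group moves from C8 to N2 and H7 moves from C7 to C3 in the same step, and the reacting atoms form a ring of six atoms.

What should such a step cost? The forecaster reasoned that breaking C4-C8 while relocating H7 would demand a lot of distortion. It expected the carboxyl carbon to be briefly caught between C8 and N2 and the hydrogen to bridge C7 and C3. It concluded that the barrier would have to pay for all of this.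

How should the bonds move? The forecaster reasoned that H7 would begin to leave C7 before it was bonded to C3. It argued that loosening C7-H7 would build the new double bond and help expel C4. It expected C3-H7 to form late. From that lag it inferred a path in two stages. The forecaster expected a central transition state.

Now the calculation. Energies are given in electronic energy at B3LYP-D3(BJ)/def2-SVP in the gas phase, unless something else is named, and a barrier is counted from the minimum at the reactant end of the path, and bond orders are Wiberg bond orders in the IAO basis. The bonds to watch are C3-H7, N2-C4, C7-H7 and C4-C8. At 1% of the stretch of the path in which the bonds change the electronic energy at B3LYP-D3(BJ)/def2-SVP in the gas phase is 18.0 kcal/mol above the minimum at the reactant end of the path, with C3-H7 at 2.11 Å (bond order 0.01), N2-C4 at 2.03 Å (0.21), C7-H7 at 1.12 Å (0.92), C4-C8 at 1.54 Å (0.94).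

Where does the transition state lie? The transition state comes at 52% of the stretch of the path in which the bonds change. The bonds to look at there are N2-C4 and C4-C8. At 52% of the stretch of the path in which the bonds change the electronic energy at B3LYP-D3(BJ)/def2-SVP in the gas phase is 84.6 kcal/mol above the minimum at the reactant end of the path, with C3-H7 at 1.23 Å (bond order 0.57), N2-C4 at 1.61 Å (0.73), C7-H7 at 1.54 Å (0.27), C4-C8 at 1.72 Å (0.68).

How high is that point? The climb comes out as an 84.8 kcal/mol barrier in electronic energy above the minimum at the reactant end of the path at ωB97M-V/def2-TZVP//B3LYP-D3(BJ)/def2-SVP in the gas phase. The path itself has an 84.6 kcal/mol barrier in electronic energy above the minimum at the reactant end of the path at B3LYP-D3(BJ)/def2-SVP in the gas phase. The blind forecast of 50.0 kcal/mol for the barrier in electronic energy above the minimum at the reactant end of the path at B3LYP-D3(BJ)/def2-SVP in the gas phase was 34.6 kcal/mol too low.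

How far along does the transition state stand? The blind forecast that the transition state would be central holds: the four forming and breaking bonds have made 56% of their change in bond order at the transition state, on average: by that measure (under 40% early, over 60% late) it is central; where it lies on the way, in per cent of the stretch, is another measure.

And bond by bond? At the transition state, N2-C4 is further along than C4-C8, and at the transition state, C4-C8 is less advanced than C7-H7.

Do the bonds change together or one after the other? Along the path C7-H7 changes before C4-C8. In the calculation, C7-H7 reaches half of its change at 46% of the stretch of the path in which the bonds change, and C4-C8 reaches half of its change at 64% of that stretch. On H7 and its two carbons, the blind forecast that C7-H7 would change before C3-H7 along the path has the numbers leaning in its favour: the bond orders at the transition state put C7-H7 ahead, though the lead is not wide enough on every measure for a firm call.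

The shape of the path comes next: the forecast that the path would run in two stages does not hold: the path runs in one stage.

At 52% of the stretch of the path in which the bonds change the path is not yet at its end: the energy there lies 87.6 kcal/mol above the minimum at the product end of the path. The step carries a reaction energy of -3.0 kcal/mol in electronic energy between the minima at the two ends of the path at B3LYP-D3(BJ)/def2-SVP in the gas phase.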